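Let us begin with what is on the board. The first molecule is `COC(=O)[N-:5][N+:6](C)=[CH2:7]`. N5 carries the methoxycarbonyl group and the formal negative charge, N6 carries a methyl group and the formal positive charge, and C7 is an unsubstituted methylene end joined to N6 by a double bond. The second molecule is `N#CC[C:3]#[CH:8]`. C8 is the terminal alkyne carbon and holds a hydrogen, while C3 is the internal alkyne carbon and holds the cyanomethyl arm, with a methylene between the triple bond and the cyano group.

So the two ends of the first molecule, N5 and C7, have to meet the two ends of the triple bond, and we can pair them in two ways. One pairing reads `COC(=O)[N-:5][N+:6](C)=[CH2:7].N#CC[C:3]#[CH:8]>>COC(=O)[N:5]1[N:6](C)[CH2:7][CH:8]=[C:3]1CC#N`. Here C7-C8 forms and N5-C3 forms: this is the path with the substituted carbon at nitrogen, and it ends in `COC(=O)N1C(CC#N)=CCN1C`. The other pairing reads `COC(=O)[N-:5][N+:6](C)=[CH2:7].N#CC[C:3]#[CH:8]>>COC(=O)[N:5]1[N:6](C)[CH2:7][C:3](CC#N)=[CH:8]1`. Now C7-C3 forms and N5-C8 forms: this is the path with the substituted carbon at carbon, and it ends in `COC(=O)[N:5]1[CH:8]=[C:3](CC#N)[CH2:7][N:6]1C`. Each of these two products holds a five-membered ring with its two nitrogens side by side. C7-N6 drops to a single bond in both drawings, and the triple bond of the alkyne becomes a double bond.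

What would the structures alone lead us to? The forecaster reasoned that N5 would be the nucleophilic end and C7 the electrophilic end. The forecaster reasoned that the terminal carbon C8 would be the more accepting alkyne carbon for N5, and that C7 would then pair with C3. It reasoned that the cyanomethyl arm would get in the way of the ester group if C3 bonded to N5. The forecaster expected that the path with the substituted carbon at carbon would have the lower barrier.

What follows is electronic energy at ωB97M-V/def2-TZVP on geometries from B3LYP-D3(BJ)/def2-SVP in the gas phase, with each barrier counted from the separated molecules, wherever nothing else is named. The blind forecast that the substituted carbon at carbon path would have the lower barrier does not hold: the barrier in electronic energy above the separated molecules at ωB97M-V/def2-TZVP//B3LYP-D3(BJ)/def2-SVP in the gas phase on the substituted carbon at carbon path, 4.8 kcal/mol, and that on the substituted carbon at nitrogen path, 5.1 kcal/mol, are about the same. Setting the two barriers next to each other on the board, the barrier in electronic energy above the separated molecules at ωB97M-V/def2-TZVP//B3LYP-D3(BJ)/def2-SVP in the gas phase of the substituted carbon at nitrogen path and that of the substituted carbon at carbon path lie 0.3 kcal/mol apart, which counts as about the same. The substituted carbon at carbon path and the substituted carbon at nitrogen path lie too close to name a winner.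

We turn to the two transition states and their forming bonds. By bond order is meant the Wiberg bond order in the IAO basis, at B3LYP-D3(BJ)/def2-SVP. We take the path with the substituted carbon at nitrogen and write down its two new bonds. C7-C8 stands at 29% of its change in bond order at the transition state of the substituted carbon at nitrogen path, and N5-C3 stands at 21% of its change in bond order. Moving across the board to the path with the substituted carbon at carbon, C7-C3 stands at 26% of its change in bond order at the transition state of the substituted carbon at carbon path, and N5-C8 stands at 25% of its change in bond order. C7-C3 and N5-C8 are about equally far along at the transition state of the substituted carbon at carbon path.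

Now the two paths can stand side by side, pair of bonds against pair of bonds. The mean share of their change in bond order that the two forming bonds have made at the transition state of the substituted carbon at carbon path, 25%, and that at the transition state of the substituted carbon at nitrogen path, 25%, are about the same. The synchronicity is the next column we draw. The synchronicity at the transition state of the substituted carbon at carbon path, 0.98, is larger than that at the transition state of the substituted carbon at nitrogen path, 0.85. Where on the path do these saddle points stand? The transition state is early in both paths.

We still have the two products from the start of our drawing to look at. The reaction energy in electronic energy between the separate, relaxed molecules of the two sides at ωB97M-V/def2-TZVP//B3LYP-D3(BJ)/def2-SVP in the gas phase on the substituted carbon at carbon path, -69.9 kcal/mol, is higher than that on the substituted carbon at nitrogen path, -71.0 kcal/mol. One last pair of numbers goes up on the board. The barrier in electronic energy above the separated molecules at B3LYP-D3(BJ)/def2-SVP in the gas phase on the substituted carbon at carbon path, -0.4 kcal/mol, and that on the substituted carbon at nitrogen path, -0.5 kcal/mol, are about the same.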